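Look at what sits on the reacting atoms in `[N-:8]=[N+:5]=[O:4].COC(=O)OC[C:6]#[CH:3]>>COC(=O)OC[c:6]1[n:8][n:5][o:4][cH:3]1`: C6, the internal alkyne carbon, carries the methylene that leads on to the methyl carbonate group, and C3, the terminal alkyne carbon, carries one hydrogen.

As drawn, from left to right, this step is a 1,3-dipolar cycloaddition of nitrous oxide to an alkyne.

The left side holds two separate molecules. One is nitrous oxide, an open chain of three atoms with N5 in the middle, O4 at one end and N8 at the other, drawn with a formal plus on N5 and a formal minus on N8. The other is the alkyne carbonate, whose triple bond is C3-C6. The right side holds one molecule, a five-membered ring of two carbons, two nitrogens and one oxygen, with the carbonate chain as its one substituent on carbon. The formal charges of nitrous oxide are absent from this product. Two bonds form: O4-C3 joins the oxygen end of the chain to the terminal carbon, and N8-C6 joins the nitrogen end to the substituted carbon. Nothing between the labelled atoms is cut outright. C3-C6, drawn as a triple bond on the left, and O4-N5 and N5-N8, drawn as double bonds there, all stand as ring bonds on the right.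

Both reaction energies are taken between the separate, relaxed molecules of the two sides, the reactant side's energy being taken off the product side's; the class is one in which two molecules become one; the geometries, the harmonic frequencies and the energies all come from one level, B3LYP-D3(BJ)/def2-SVP in the gas phase; 298.15 K, every species an ideal gas at 1 atm; the entropy term means minus the temperature times the entropy of the product side less that of the reactant side, so lost entropy shows as a plus. This step's reaction energy: -48.2 kcal/mol in electronic energy, -32.7 kcal/mol in free energy; the correction is +15.5 kcal/mol. Two molecules end as one, so free motion has turned into vibration: the entropy term alone comes to +13.0 kcal/mol; the rest of the correction, +2.5 kcal/mol, is zero-point energy and thermal enthalpy. Taking every class together, over 30,148 computed steps in which two molecules become one, none larger than 28 non-hydrogen atoms, the median of the corrections is +18.1 kcal/mol and four in five fall between +16.0 kcal/mol and +19.8 kcal/mol; without a class to go by, the rule by the count of molecules gives the estimate: the electronic reaction energy plus 18.1 kcal/mol, with a margin of 2.1 kcal/mol. That margin comes from the classes counted, most of them cycloadditions, and does not hold for every class: many steps that join two molecules add only about 15 kcal/mol. In this one class 119 steps are counted: median correction +15.0 kcal/mol, four fifths of them between +14.5 kcal/mol and +16.3 kcal/mol; this step lies inside that range. For a further step of the class: add 15.0 kcal/mol to its electronic reaction energy to obtain the one in free energy; margin 1.3 kcal/mol, and at least four in five of the counted corrections lie that near the median; what the margin covers is the correction's spread, not the error of a reaction energy. On this step, by the count of molecules alone, -48.2 kcal/mol plus 18.1 kcal/mol gives -30.1 kcal/mol, which lies 2.6 kcal/mol from the computed -32.7 kcal/mol: outside the count's margin of 2.1 kcal/mol. The class's rule on this step: -48.2 kcal/mol plus 15.0 kcal/mol gives -33.2 kcal/mol, which lies 0.5 kcal/mol from the computed -32.7 kcal/mol, inside the class's margin of 1.3 kcal/mol; here the class's rule comes nearer.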